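Notes on this step, reading the groups off the drawing: `N#C[C:9]1=[C:6](c2ccc(C(F)(F)F)cc2)[C@@H:7]2O[C@H:4]1[CH:5]=[CH:2]2>>N#C[c:9]1[c:6](-c2ccc(C(F)(F)F)cc2)[cH:7]o[cH:4]1.[CH:2]#[CH:5]`. C9 carries the cyano group, and C6 carries a phenyl ring with a trifluoromethyl group at its para position; a double bond joins these two carbons. C7 and C4 are the bridgeheads, each with one hydrogen and each bonded to the bridging oxygen. C7 also links to C6 and C2, while C4 links to C9 and C5. C2 and C5 form the other double bond, with a hydrogen on each and no substituent at all.

Walking around the carbons gives a six-membered ring: C9, C6, C7, C2, C5, C4. The oxygen spans C7 and C4, so it closes a five-membered ring on each side of the bridge.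

The right-hand side holds two molecules. One is the furan `N#C[c:9]1[cH:4]o[cH:7][c:6]1-c1ccc(C(F)(F)F)cc1`, with the oxygen still between C7 and C4, the cyano group on C9 and the aryl ring on C6. The other is acetylene, `[CH:2]#[CH:5]`, built from C2 and C5 and their two hydrogens.

Setting the two sides against each other tells me what has to change. The oxygen keeps both of its bonds. The two bonds that break are C7-C2 and C4-C5, and that releases the unsubstituted two-carbon piece, so this is a cycloaddition run backwards, a retro-Diels-Alder step. C5-C2 rises to a triple bond. In the ring that stays behind, C7-C6 and C9-C4 rise to double bonds and C6-C9 drops to a single bond. The double bond that held the cyano and aryl groups in the bicycle is therefore the single bond between them in the furan. The cyano group and the aryl ring keep their bonds to C9 and C6 on both sides of the arrow.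

Energies are electronic, at B3LYP-D3(BJ)/def2-SVP; the barrier is counted from the minimum at the reactant end of the path; each number in a solvent rests on single points at the gas-phase geometries and is set against the gas phase; 0.5 kcal/mol or less counts as about the same. The calculation gives this step a barrier of 39.4 kcal/mol in the gas phase. In the conductor-like model acetonitrile lowers the barrier by 0.2 kcal/mol and toluene lowers it by 0.1 kcal/mol: both count as about the same as in the gas phase. In SMD acetonitrile raises the barrier by 1.1 kcal/mol and toluene raises it by 1.6 kcal/mol. For toluene SMD leaves the barrier 1.7 kcal/mol above the conductor-like model's, the larger of the two gaps between the models. Charges are IAO charges. The labelled atoms are the carbons C2, C4, C5, C6, C7 and C9 of the bicycle as drawn: at them C7-C2 and C4-C5 break, C7-C6 and C9-C4 rise to double bonds, C5-C2 rises to a triple bond and C6-C9 drops to a single bond. At the transition state the labelled atoms bear about as much charge, signs aside, as at the reactant end of the path. Of every 100 steps computed alike whose labelled atoms bear about as much charge, signs aside, at the transition state, acetonitrile in the conductor-like model lowers the barrier in 46, leaves it about the same in 36 and raises it in 18: this step is one of the 36 with about the same barrier; in SMD acetonitrile raises this step's barrier.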